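Two bonds are at stake in `COC(=O)Oc1ccc[c:2]([O:5]/[C:1](C(F)(F)F)=[N:6]/C)c1>>COC(=O)Oc1ccc[c:2]([N:6](C)[C:1](C(F)(F)F)=[O:5])c1`: C2-N6 forms and C2-O5 breaks. The ring carbon C2 carries O5 on the left of the arrow and N6 on the right. C1, which bears the trifluoromethyl group, stays bonded to both O5 and N6, and N6 keeps its methyl group. O5-C1 rises to a double bond, and C1-N6 drops to a single bond.

The step drawn here, read from left to right, is a Chapman rearrangement.

The saddle point and the minima on both sides were optimised at B3LYP-D3(BJ)/def2-SVP, in the gas phase. Each further level named here is a single point on those geometries. How high is the barrier at the geometry's own level? Unless something else is named, barriers are counted from the reactant at its lowest located minimum and given in electronic energy, in the gas phase, at B3LYP-D3(BJ)/def2-SVP. For the move of C2 from O5 to N6, the calculation finds a 43.2 kcal/mol barrier in electronic energy above the reactant at its lowest located minimum at B3LYP-D3(BJ)/def2-SVP in the gas phase.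

What do the same structures give at the other levels? With the dispersion term left out, the step has a 43.6 kcal/mol barrier in electronic energy above the reactant at its lowest located minimum at B3LYP/def2-SVP//B3LYP-D3(BJ)/def2-SVP in the gas phase. With the dispersion term kept and the basis set changed, the same geometries yield a 42.5 kcal/mol barrier in electronic energy above the reactant at its lowest located minimum at B3LYP-D3(BJ)/6-31G(d)//B3LYP-D3(BJ)/def2-SVP in the gas phase. A different functional on a third basis set brings a 46.5 kcal/mol barrier in electronic energy above the reactant at its lowest located minimum at M06-2X/def2-TZVP//B3LYP-D3(BJ)/def2-SVP in the gas phase. One further functional, back on the original basis set, gives a 44.8 kcal/mol barrier in electronic energy above the reactant at its lowest located minimum at ωB97X-D/def2-SVP//B3LYP-D3(BJ)/def2-SVP in the gas phase.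

What separates the two ends of the step, level by level? The geometry's own level gives a reaction energy of -21.7 kcal/mol in electronic energy between the reactant and the product, each at its lowest located minimum at B3LYP-D3(BJ)/def2-SVP in the gas phase. Next come a reaction energy of -19.4 kcal/mol in electronic energy between the reactant and the product, each at its lowest located minimum at B3LYP/def2-SVP//B3LYP-D3(BJ)/def2-SVP in the gas phase and a reaction energy of -20.7 kcal/mol in electronic energy between the reactant and the product, each at its lowest located minimum at B3LYP-D3(BJ)/6-31G(d)//B3LYP-D3(BJ)/def2-SVP in the gas phase. The remaining two are a reaction energy of -19.9 kcal/mol in electronic energy between the reactant and the product, each at its lowest located minimum at M06-2X/def2-TZVP//B3LYP-D3(BJ)/def2-SVP in the gas phase and a reaction energy of -23.4 kcal/mol in electronic energy between the reactant and the product, each at its lowest located minimum at ωB97X-D/def2-SVP//B3LYP-D3(BJ)/def2-SVP in the gas phase.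

How far does each barrier stand from the one at the geometry's own level? Take the dispersion term on its own. At B3LYP-D3(BJ)/def2-SVP, in electronic energy, the D3(BJ) dispersion term moves the barrier, counted from the reactant at its lowest located minimum, by 0.4 kcal/mol: the two values count as about the same. Now the change of basis set. From B3LYP-D3(BJ)/def2-SVP to B3LYP-D3(BJ)/6-31G(d)//B3LYP-D3(BJ)/def2-SVP the barrier, counted from the reactant at its lowest located minimum, moves by 0.7 kcal/mol: the two values count as about the same; both barriers are in electronic energy in the gas phase. Then comes the different functional on the third basis set. From B3LYP-D3(BJ)/def2-SVP to M06-2X/def2-TZVP//B3LYP-D3(BJ)/def2-SVP the barrier, counted from the reactant at its lowest located minimum, rises by 3.3 kcal/mol; both barriers are in electronic energy in the gas phase. The last question concerns the one further functional. From B3LYP-D3(BJ)/def2-SVP to ωB97X-D/def2-SVP//B3LYP-D3(BJ)/def2-SVP the barrier, counted from the reactant at its lowest located minimum, rises by 1.6 kcal/mol; both barriers are in electronic energy in the gas phase.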